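On seeing the structures, the forecaster thought of a small ring that would open while an amino group changes its carbon. The reactant `C[CH:8]([C:5]1(C)C=[C:4]1O)[NH2:1]` holds a three-membered ring with one double bond. C5 is the ring carbon with a methyl group and the side chain, C4 is the ring carbon with the hydroxyl group, and N1 sits on C8 of the side chain. In the product `C/[CH:8]=[C:5](C)/C=[C:4](\O)[NH2:1]` the ring is gone. Between the two drawn structures C4-C5 breaks, N1-C8 breaks and C4-N1 forms, and C5-C8 rises to a double bond. The four reacting atoms form a ring of four at the transition state.

The forecaster reasoned that opening the ring should release much energy. It reasoned further that the product should profit from its conjugated diene and from a carbon with two heteroatoms. The forecaster argued that the hydroxyl oxygen would help C4 to take up the nitrogen as the ring bond stretches. Against this, the forecaster judged that the reach of nitrogen from C8 to C4 in a four-membered arrangement would be geometrically demanding. It reasoned that the ring bond C4-C5 should be stretched beyond a normal single bond before nitrogen could bond, and that C4-N1 should be about as long at that point. The forecaster concluded that the barrier would stay considerable in spite of the energy released. The forecaster assumed that breaking and forming would be roughly balanced, so it expected a central transition state.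

Now the geometry of the saddle point. The calculation gives C4-C5 at 1.55 Å and N1-C8 at 2.01 Å and C4-N1 at 1.50 Å at the transition state. On the two bonds to nitrogen: N1-C8 at the transition state, 2.01 Å, is longer than C4-N1, 1.50 Å.

Lengths alone do not tell what share of its change each bond has made. A word on the quantities used for this: the charges are IAO charges and the bond orders are of Wiberg's kind, in the IAO basis, at B3LYP-D3(BJ)/def2-SVP on the data set's geometries. For the new bond the calculation gives C4-N1 with a bond order of 0.90 at the transition state, and for the ring bond C4-C5 with a bond order of 0.75. The bond from nitrogen to the side chain appears as N1-C8 with a bond order of 0.46, and the bond between ring and side chain as C5-C8 with a bond order of 1.12. In shares of the change: C4-N1 stands at 79% of its change in bond order, N1-C8 stands at 55% of its change in bond order, and C4-C5 stands at 21% of its change in bond order. Forming thus runs ahead of breaking, whereas the forecaster had assumed a rough balance. On the new bond and the ring bond: at the transition state, C4-C5 is less advanced than C4-N1. As an average, the three forming and breaking bonds have made 52% of their change in bond order on average at the transition state. The charges that the calculation gives are 0.32 e on C4 and -0.42 e on N1.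

The question of height comes next, and with it a convention: the level is B3LYP-D3/TZVP in the gas phase and the energies are given in electronic energy, unless something else is named; a barrier is counted from the reactant as the data set optimised it on its own. The RGD1 data set gives the energies, at B3LYP-D3/TZVP; ours, on the set's geometries, are the bond orders and charges, at B3LYP-D3(BJ)/def2-SVP; the set assigned the saddle point to this reaction with a trained classifier, and it reports no path followed from it at a DFT level. The data set lists this step in the opposite direction: the side told here as the reactant is the one that it lists as the product, and the barrier told here is counted from the data set's own energies of the saddle point and of that side. The calculation gives a barrier in electronic energy at B3LYP-D3/TZVP in the gas phase (above the reactant as the data set optimised it on its own) that comes to 57.7 kcal/mol. Between the two sides it gives a reaction energy of -43.8 kcal/mol in electronic energy at B3LYP-D3/TZVP in the gas phase (between the molecules of the two sides, each as the data set optimised it on its own). For the back reaction it gives a reverse barrier of 101.6 kcal/mol in electronic energy at B3LYP-D3/TZVP in the gas phase (above the product as the data set optimised it on its own).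

What remains is the comparison, item by item. On the barrier: the blind forecast of 38.0 kcal/mol for the barrier in electronic energy at B3LYP-D3/TZVP in the gas phase (above the reactant as the data set optimised it on its own) lies 19.7 kcal/mol under the calculated value. On the ring bond: the blind forecast of 2.05 Å for C4-C5 at the transition state is 0.50 Å longer than the calculated value. On the bond from nitrogen to C4: the forecast of 2.10 Å for C4-N1 is 0.60 Å longer than the calculated value. On the position of the transition state: the blind forecast that the transition state would be central holds: the transition state is central.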